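Start with the groups on the reacting atoms, as drawn: `O=[C:7]=[C:2](F)F.FC(F)(F)[C:1]#[CH:6]>>O=[C:7]1[C:2](F)(F)[CH:6]=[C:1]1C(F)(F)F`. As drawn, from left to right, this step is a [2+2] cycloaddition of a ketene with an alkyne to a cyclobutenone. In the ketene, C2 bears two fluorines and C7 bears the oxygen, with a double bond on each side of C7. C7 has no other substituent, and C2 has no hydrogen. In the alkyne, C1 bears the trifluoromethyl group and C6 bears a hydrogen. The three fluorines of that group sit on the carbon next to C1, not on C1 itself. Each reacting carbon of the alkyne carries one substituent, and the two substituents differ. The labels give the pairing as drawn, and it runs crosswise: the difluorinated carbon C2 joins the hydrogen-bearing carbon C6, and the carbonyl carbon C7 joins C1, the carbon holding the trifluoromethyl group. C2-C6 forms and C7-C1 forms, both as single bonds. C2-C7 drops to a single bond. C1-C6, a triple bond in the alkyne, is a double bond in the product. The carbon-oxygen double bond at C7 is drawn the same on both sides of the arrow, and so are the carbon-fluorine bonds. What is new in the product is a four-membered all-carbon ring, with C7 bonded to C2 and C1, and C6 bonded to C2 and C1. C7 is now a ring carbonyl, C2 a ring carbon holding both fluorines, and C1 and C6 the two ends of the ring's double bond. Both barriers are electronic energies in the gas phase, counted from the separated molecules, on geometries from B3LYP-D3(BJ)/def2-SVP. At B3LYP-D3(BJ)/def2-SVP this step's barrier is 7.5 kcal/mol, at B3LYP-D3(BJ)/def2-TZVP 10.5 kcal/mol: a move by +3.0 kcal/mol. Over 65 steps of the class, computed alike, that change has a median of +2.9 kcal/mol; its middle eight tenths run from +2.1 kcal/mol to +3.7 kcal/mol: this step lies inside that span. Add the class's median to a barrier at B3LYP-D3(BJ)/def2-SVP: in eight of ten or more of these steps the sum lay within 0.8 kcal/mol of the barrier at B3LYP-D3(BJ)/def2-TZVP; on a next step of the class allow for as much. For this step the sum is 10.4 kcal/mol and the barrier at B3LYP-D3(BJ)/def2-TZVP 10.5 kcal/mol: 0.1 kcal/mol apart, within the allowance; without the median added the miss is 3.0 kcal/mol; this step is itself among the 65 steps counted.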